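`C[SiH:6](C)[CH2:5][C:2](c1cc(F)cc(F)c1)=[O:1]>>C[SiH:6](C)[O:1][C:2](c1cc(F)cc(F)c1)=[CH2:5]`

`C[SiH:6](C)[CH2:5][C:2](c1c(F)c(F)c(F)c(F)c1F)=[O:1]>>C[SiH:6](C)[O:1][C:2](c1c(F)c(F)c(F)c(F)c1F)=[CH2:5]`

The two reactions drawn here belong to one class: read from left to right, each is a 1,3-shift of a silyl group from carbon to oxygen.

The single change between the two structures is the aryl ring on C2: the 3,5-difluorophenyl member carries a ring with two fluorines, the pentafluorophenyl member a ring with five. Everything else in the drawings is identical. Each reactant is an aryl ketone: C2 is the carbonyl carbon, double-bonded to O1, and its other chain neighbour is the methylene carbon C5. C5 in turn bears the silicon, Si6, which holds two methyl groups and one hydrogen. In the 3,5-difluorophenyl member the fluorines stand on the two ring positions meta to the ring carbon attached to C2, and the remaining ring positions hold hydrogens. In the pentafluorophenyl member every ring carbon other than that attached one bears a fluorine, two of them ortho to it.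

In both reactions Si6-O1 forms and Si6-C5 breaks. C2-O1 drops to a single bond and C5-C2 rises to a double bond. The changed ring sits directly on C2, the atom between O1 and C5, and its own bond to C2 is drawn alike on both sides. The fluorines are further off, out on the ring. The products are silyl enol ethers: O1 bears Si6 with its two methyl groups and its hydrogen, C2 keeps the ring, and C5 is a methylene end.

Which barrier is the lower is said only for gaps over 1.0 kcal/mol; electronic energy and the level B3LYP-D3(BJ)/def2-SVP apply to every barrier here; both media use one set of geometries, optimised in the gas phase; for either member a barrier is the height above the reactant at its lowest located minimum.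

The barriers in the gas phase are 33.1 kcal/mol for the 3,5-difluorophenyl member and 36.3 kcal/mol for the pentafluorophenyl member: the 3,5-difluorophenyl member has the lower barrier, by 3.2 kcal/mol.

In a conductor-like polarizable continuum model of acetonitrile one finds a barrier of 34.3 kcal/mol for the 3,5-difluorophenyl member and of 37.4 kcal/mol for the pentafluorophenyl member; the 3,5-difluorophenyl member's is the lower by 3.1 kcal/mol.

From the gas phase to the conductor-like model of acetonitrile the 3,5-difluorophenyl member's barrier moves by +1.2 kcal/mol and the pentafluorophenyl member's by +1.1 kcal/mol; the pentafluorophenyl member's barrier less the 3,5-difluorophenyl member's makes a gap of +3.2 kcal/mol before the change and of +3.1 kcal/mol after, a move of 0.1 kcal/mol.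

Among 196 counted pairs that 185 reactions of the class form, by size, the median move is 0.8 kcal/mol for a barrier and 0.5 kcal/mol for a gap, and eight gaps of ten move by 0.9 kcal/mol or less; where the gap is called in the gas phase, in 127 pairs, the order holds in the conductor-like model of acetonitrile in 114, turns in none and is too close to call in 13; this pair is one of those counted.

Should a further pair of this class come up, carry the gap over from the gas phase to the conductor-like model of acetonitrile unchanged and allow 0.9 kcal/mol, which covers eight cases of ten; the barriers themselves move somewhat further: 0.8 kcal/mol in the median against 0.5 kcal/mol, less than twice as far; how true the continuum model is lies outside these numbers.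

Here the gap moves by 0.1 kcal/mol, which is within the allowance of 0.9 kcal/mol; the order of the two holds, with the 3,5-difluorophenyl member the lower in the gas phase as in the conductor-like model of acetonitrile.

How often such an estimate holds was counted on some computed cases of the class; for further cases it may hold less often.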